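How high is the barrier when an amide turns about its axis? You will answer from the drawing, and every figure here has one origin. The source of both geometries and energies is OrbMol v2 (a neural network potential). Now look at `N(C(c1ncc[cH:6][c:2]1[NH:1][C:5](/[CH:3]=C/C)=[O:7])=O)c1sccn1`, case A, and at `C1(Cl)([C@@]([C:10](=[O:8])[NH:9][c:12]2nnc(s2)C(F)(F)F)(C(C)C)C1)Cl`, case B. Each shows a rotation around the carbon-nitrogen bond of an N-aryl amide.

What is alike? C5 carries O7 and N1, while C10 carries O8 and N9. Each of these nitrogens holds one hydrogen, H1 or H9, and one ring carbon, C2 or C12. What differs? In case A, C5 bears a propenyl chain through C3, and C2 belongs to a pyridine ring whose neighbouring carbon carries an amide leading to a thiazole. In case B, C10 sits on a cyclopropane ring that bears an isopropyl group and two chlorines, and C12 belongs to a thiadiazole ring carrying a trifluoromethyl group.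

Follow case A first. In the first minimum C2 of case A stands on the side of O7, and in the second minimum H1 does. At the transition state both groups on N1 of case A lean toward O7, one on each face of the carbonyl plane. The torsion angle O7-C5-N1-H1 of case A is about 180° in the first minimum, 71° at the transition state and about 20° in the second minimum. C5-N1 of case A moves from 1.38 Å through 1.44 Å at the saddle point to 1.39 Å. The total of the bond angles around N1 of case A moves from 360° through about 350° at the saddle point to 360°.

What does that turn cost? Gas-phase electronic energy is meant, measured from the starting form. You cross a saddle point 16.2 kcal/mol above the start for case A. Each barrier comes from one starting conformer only. Counted from the start, the final form of case A is 7.4 kcal/mol higher, and you also read off a return barrier of case A of 8.8 kcal/mol. OrbMol v2 was built to copy ωB97M-V in def2-TZVPD.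

Now take case B. The side of O8 of case B is held by C12 in the first minimum and by H9 in the second minimum. C10-N9 of case B moves from 1.37 Å through 1.43 Å at the saddle point to 1.40 Å. The group joined through N9-C12 of case B turns as well. Here you climb a barrier of 22.3 kcal/mol for case B. A single saddle point was computed in each molecule, and more may exist. Counted from the start, the final form of case B is 9.2 kcal/mol higher.

Which climb costs you the least? Case A passes over a barrier 6.1 kcal/mol lower than that of case B. Can you credit that gap to the axis alone? These are different molecules, so a gap in barrier need not come from the axis alone.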